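Let us begin with what the forecaster could see, and what not. It had the drawn structures, the list of bonds that change, the level and the medium; it had no number from the calculation. On the board we have `C/[C-:6]=[O+:3]/[C:7](N)=O.[H][H]>>C[CH:6]=[O:3].N[CH:7]=O`. To name the molecules: partner A is `C/[C-:6]=[O+:3]/[C:7](N)=O`, which bears O3, C6 and C7, and partner B is `[H][H]`, which bears Ha and Hb.

We read the drawing. In partner A, O3 sits between C6 and C7. C6 bears a methyl group and a formal negative charge, O3 a formal positive charge, and C7 is the carbon of a carbamoyl group. Four bonds must change as drawn. C6-Ha forms, C7-Hb forms, Ha-Hb breaks, O3-C7 breaks. The reacting atoms Ha, Hb, C6, O3 and C7 close a ring of five atoms at the transition state, and out of it come `CC=O` and `NC=O`.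

Now the forecast. The forecaster pictured C6 as a carbene centre with a lone pair and an empty orbital. It reasoned that donation from O3 should temper the appetite of C6 for dihydrogen. The forecaster thought that coupling the addition to the cleavage at O3 would add some cost. It reasoned that the amide group should make C7 a reasonable acceptor for a hydride-like Hb, and that the driving force should be large since two carbonyl compounds would come out. From all this the forecaster guessed its barrier. For the geometry, the forecaster expected the empty orbital on C6 to take hold of Ha while the transfer to C7 would trail, so it guessed a closer contact at C6 than at C7. The forecaster argued that the driving force would pull the saddle point one way and that the reorganisation of several bonds would pull it the other, and it guessed a central transition state.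

We turn to the calculation, geometry before energy. On the shape of the path, the path runs in one stage. The saddle point shows 1.59 Å for C6-Ha and 1.80 Å for C7-Hb and 0.90 Å for Ha-Hb and 1.67 Å for O3-C7 at the transition state, and it carries a single imaginary frequency of 784i cm-1. For reference, the calculation gives an Ha-Hb distance of 0.76 Å at the reactant end of the path and an O3-C7 distance of 1.46 Å.

How far have the bonds come? A word on definitions: bond orders are Wiberg bond orders in the IAO basis and charges are IAO charges, at B3LYP-D3(BJ)/def2-SVP. With that in hand, the four forming and breaking bonds have made 32% of their change in bond order on average at the transition state. The calculation also gives a synchronicity of 0.90 at the transition state. For the two new bonds, the bond order of C6-Ha at the transition state, 0.32, is larger than that of C7-Hb, 0.20. For the two old ones, the bond order of Ha-Hb at the transition state, 0.60, and that of O3-C7, 0.57, are about the same. As to the polarisation of partner B, the calculation puts 0.08 e on Ha at the transition state and -0.14 e on Hb.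

Now we need energies, and a convention for them: what follows is electronic energy at ωB97M-V/def2-TZVP on geometries from B3LYP-D3(BJ)/def2-SVP in the gas phase wherever nothing else is named, with each barrier counted from the complex of the two partners. The calculation gives a barrier of 32.4 kcal/mol in electronic energy above the complex of the two partners at ωB97M-V/def2-TZVP//B3LYP-D3(BJ)/def2-SVP in the gas phase. For the whole step it gives a reaction energy of -59.8 kcal/mol in electronic energy between the minima at the two ends of the path at ωB97M-V/def2-TZVP//B3LYP-D3(BJ)/def2-SVP in the gas phase. What does it cost to bend each partner into its shape at the saddle point? There, the electronic distortion energy of partner B at B3LYP-D3(BJ)/def2-SVP in the gas phase, 5.9 kcal/mol, is smaller than that of partner A, 27.8 kcal/mol. Against that cost the calculation sets an electronic interaction energy of -8.8 kcal/mol between the two distorted partners at the transition state at B3LYP-D3(BJ)/def2-SVP in the gas phase.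

That leaves the verdicts, item by item. On the barrier, the blind forecast of 20.0 kcal/mol for the barrier in electronic energy above the complex of the two partners at ωB97M-V/def2-TZVP//B3LYP-D3(BJ)/def2-SVP in the gas phase came out 12.4 kcal/mol too low. On the contact at the carbene carbon, the blind forecast of 1.35 Å for C6-Ha at the transition state came out 0.24 Å too short. On the contact at the carbamoyl carbon, the forecast of 1.60 Å for C7-Hb came out 0.20 Å too short. On the position of the saddle point along the path, the blind forecast that the transition state would be central does not hold: the transition state is early.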